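`CC(=O)[C@:2](C)([CH3:3])[N+:4](C)(C)[O-:1]`

Bonds to track in this one: H3-O1, H3-C3 and C2-N4, all read off the drawing `CC(=O)[C@:2](C)([CH3:3])[N+:4](C)(C)[O-:1]>>CC(=O)[C:2](C)=[CH2:3].C[N:4](C)[OH:1]`. As drawn, from left to right, this step is a Cope elimination. The reactant `CC(=O)[C:2](C)([CH3:3])[N+:4](C)(C)[O-:1]` is an amine oxide: N4 carries a formal plus charge, two methyl groups and O1, which has a formal minus charge. N4 is bonded to C2. C2 carries N4, an acetyl group and two methyl groups; one of those methyl groups is C3, and H3 is one of its three hydrogens. H3 passes from C3 to O1: H3-C3 breaks and H3-O1 forms. C2-N4 breaks as well. C3-C2 rises to a double bond. Two molecules come out. `[CH2:3]=[C:2](C)C(C)=O` is an enone, with C3 as its methylene end and C2 bearing the acetyl group and the remaining methyl group. `C[N:4](C)[OH:1]` is a hydroxylamine: O1 bears the former H3, and neither N4 nor O1 has a formal charge. The transition state is s-trans: the oxygen of the carbonyl group on C2 is on the side of its bond to C2 away from the forming double bond C3-C2. A solvent model enters by single points alone, on the geometries optimised in the gas phase; the level is B3LYP-D3(BJ)/def2-SVP throughout, and the kind of energy is electronic; as its zero a barrier has the reactant at its lowest located minimum. In the gas phase this step's barrier is 11.7 kcal/mol; in a conductor-like polarizable continuum model of toluene it is 13.4 kcal/mol; that makes a shift of +1.7 kcal/mol. Taking the 73 counted steps of the class together, the barrier shifts by a median of +2.4 kcal/mol, in eight of ten steps by +1.4 kcal/mol to +3.0 kcal/mol; this step is one of the counted; it lies within that span. As for a further step of this class, to get the barrier in the conductor-like model of toluene, add 2.4 kcal/mol to the one in the gas phase; the margin that goes with the estimate is 1.0 kcal/mol (so far does the span reach from its median); the margin is on the shift alone, not on how true the continuum model is. With this step's own numbers the rule reads 11.7 kcal/mol plus 2.4 kcal/mol, or 14.1 kcal/mol; the barrier computed in the conductor-like model of toluene is 13.4 kcal/mol; the gap, 0.7 kcal/mol, lies inside the margin; had nothing been added, 1.7 kcal/mol would lie between the two. With the geometries unchanged, a better level, ωB97M-V/def2-TZVP, gives this step a gas-phase barrier of 23.7 kcal/mol.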